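Start with what sits on the ring. The reactant `N[CH:4]1[CH2:8][NH:1][N:2](O)[CH2:9]1` is a saturated five-membered ring of three carbons and two adjacent nitrogens. C4 carries an amino group and lies between the two methylene carbons C8 and C9. C8 is bonded to N1, which carries a hydrogen. C9 is bonded to N2, which carries a hydroxyl group. The products are `O/[N:2]=[NH+:1]/[CH2-:8]` and `N[CH:4]=[CH2:9]`. To get there, C4-C8 breaks and C9-N2 breaks. In the drawn structures C4-C9 rises to a double bond in the two-carbon fragment that keeps the amino group. The other fragment keeps C8, N1 and N2 in a chain, drawn with N1-N2 raised to a double bond, a negative charge on C8 and a positive charge on N1. All five reacting atoms are the ring atoms themselves.

From the structures alone, a forecaster expected a costly fragmentation. The forecaster reasoned that two single bonds are traded for two pi bonds and a charge-separated fragment, so the transition state should look like the products. On the same grounds it reasoned that the barrier should be that of a thermal ring cleavage. The forecaster argued that the amino group on C4 would support positive character there as the electron pair moves to C8, so C4-C8 should give way ahead of C9-N2. The forecaster thought that C9-N2 would have to wait until the new pi bond had started to develop. From this staggering the forecaster concluded that the path would run in two stages.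

Now walk the path. Two conventions are needed for that: barriers are counted from the minimum at the reactant end of the path; unless something else is named they are given in electronic energy, in the gas phase, at B3LYP-D3(BJ)/def2-SVP. Also, by bond order is meant the Wiberg bond order in the IAO basis, by charge the IAO charge.

The place to look is the pair of ring bonds that must go. Close to the reactant end, at 1% of the stretch of the path in which the bonds change the electronic energy at B3LYP-D3(BJ)/def2-SVP in the gas phase is 8.0 kcal/mol above the minimum at the reactant end of the path, with C4-C8 at 1.57 Å (bond order 0.94), C9-N2 at 1.66 Å (0.90).

How high is the top of the climb? The calculation gives a barrier of 46.4 kcal/mol in electronic energy above the minimum at the reactant end of the path at B3LYP-D3(BJ)/def2-SVP in the gas phase. On the same geometries, the second method gives a barrier of 57.4 kcal/mol in electronic energy above the minimum at the reactant end of the path at ωB97M-V/def2-TZVP//B3LYP-D3(BJ)/def2-SVP in the gas phase. On the height: the blind forecast of 38.0 kcal/mol for the barrier in electronic energy above the minimum at the reactant end of the path at B3LYP-D3(BJ)/def2-SVP in the gas phase came out 8.4 kcal/mol too low.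

Where along the bond changes does that top sit? The calculation places it clearly: the transition state lies at 58% of the stretch of the path in which the bonds change. On its position: the blind forecast that the transition state would be late holds: judged by how far the bond changes have come, the transition state is late.

Next, compare the two breaking bonds against each other. For one of them, C4-C8 reaches half of its change at 49% of the stretch of the path in which the bonds change. For its partner, C9-N2 reaches half of its change at 45% of that stretch. A look at the top itself adds that at the transition state, C9-N2 and C4-C8 are about equally far along. On the sequence: the blind forecast that C4-C8 would change before C9-N2 along the path stays open: the calculation does not settle it. On the shape of the path: the forecast that the path would run in two stages does not hold: the path has a single stage.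

What remains is to see how the two fragments stand once they have come apart. Close to the product end, at 97% of the stretch of the path in which the bonds change the electronic energy at B3LYP-D3(BJ)/def2-SVP in the gas phase is 38.1 kcal/mol above the minimum at the reactant end of the path, with C4-C8 at 2.76 Å (bond order 0.05), C9-N2 at 2.69 Å (0.06).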